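`[NH2:8][CH2:1][CH2:3][CH:7]=[CH2:4]`

An amino group sits on C1 and a vinyl group on C3 in the open chain of the reaction as drawn: `[NH2:8][CH2:1][CH2:3][CH:7]=[CH2:4]>>[NH:8]=[CH2:1].[CH3:4][CH:7]=[CH2:3]`.

A class here gathers steps in which the same bonds change; in this step a carbon-hydrogen bond forms, a carbon-carbon bond breaks, a hydrogen-nitrogen bond breaks, a carbon-carbon single bond becomes a double bond, a carbon-nitrogen single bond becomes a double bond and a carbon-carbon double bond becomes a single bond; its fellow members are steps that start from one molecule, from two public data sets, recomputed here. The class takes in which changing bonds share an atom and leaves out all else in a structure; in size the members go up to 10 non-hydrogen atoms.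

What is the starting molecule? It is an unsaturated amine, a single molecule with no ring. N8 carries two hydrogens, one of them H8, and is bonded to the methylene carbon C1. C1 is joined to a second methylene carbon, C3, and C3 is joined to C7. C7 bears one hydrogen and a double bond to the methylene end C4. Hydrogen is the only substituent on these five heavy atoms, all of which react.

Which single bonds are lost and which is new? N8-H8 breaks and C4-H8 forms, which gives H8 a new partner. C1-C3 breaks, which divides the chain in two.

What shape do the reacting atoms take at the saddle point? There, N8, H8, C4, C7, C3 and C1 form a ring of six atoms.

What comes out? Two molecules do. In methanimine, C1-N8 rises to a double bond and N8 now bears one hydrogen. In propene, C7-C3 rises to a double bond, C4-C7 drops to a single bond, and C4 is now a methyl carbon bearing the former H8.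

Geometries from B3LYP-D3(BJ)/def2-SVP; on them electronic energies in the gas phase, barriers from the minimum at the reactant end of the path.

This step's barrier is 52.5 kcal/mol at M06-2X/def2-TZVP and 53.9 kcal/mol at ωB97M-V/def2-TZVP: it moves by +1.4 kcal/mol. Among the 62 steps of its class computed alike the median move is +1.4 kcal/mol; between -0.2 kcal/mol and +2.1 kcal/mol lie eight of ten: this step lies inside that span. The class's median move, +1.4 kcal/mol, is smaller than the allowance, so it is the allowance that counts; take the barrier at M06-2X/def2-TZVP of a next step computed alike and add the median of its class; the barrier at ωB97M-V/def2-TZVP should lie within 1.6 kcal/mol of that: eight of ten or more of the counted steps lay inside. Taken as it is, this step's barrier at M06-2X/def2-TZVP misses the one at ωB97M-V/def2-TZVP by 1.4 kcal/mol; adding the median gives 53.9 kcal/mol and leaves 0.0 kcal/mol: within the allowance. The 62 steps counted include this step.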